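`N[C:7](=[O:1])/[CH:4]=[CH:6]/N`

Both reactants carry an amino group on C6. At the other end of the chain stands C7, which bears the carbonyl oxygen O1 and a second amino group. Between these two carbons sits C4. In the hydrogen member, `N/[CH:6]=[CH:4]/[C:7](N)=[O:1]`, C4 bears a hydrogen; in the hydroxy member, `N/C=C(\O)C(N)=O`, it bears a hydroxy group. Nothing else differs.

What has to happen can be read from the drawing: `N[C:7](=[O:1])/[CH:4]=[CH:6]/N>>N[C:7]1=[CH:4][C@@H:6](N)[O:1]1`. The C6-O1 bond forms. C4-C6 drops to a single bond, C7-C4 rises to a double bond, and C7-O1 drops to a single bond. The atoms O1, C7, C4 and C6 end up in a four-membered ring. The one change stands on a reacting atom: C4 forms no new bond and breaks none, yet both of its bonds along the chain change order.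

What should a hydroxy group on C4 do? The forecaster reasoned that the amino group on C6 would push electron density through C4 into the carbonyl, and that this would make O1 nucleophilic and C6 electrophilic. It expected a hydroxy group on C4 to compete with that nitrogen as a second donor, and it thought this would dilute the charge separation behind the closure. The forecaster also expected a contact between the hydroxy group and O1 in the reactant to weaken on the way to the transition state. The forecaster concluded that the hydrogen member would have the lower barrier, and it guessed a size for the gap.

How high are the barriers? Unless something else is named, an energy here is an electronic energy at ωB97M-V/def2-TZVP on geometries from B3LYP-D3(BJ)/def2-SVP in the gas phase, and a barrier is counted from the minimum at the reactant end of the path. The blind forecast that the hydrogen member would have the lower barrier holds: the barrier in electronic energy above the minimum at the reactant end of the path at ωB97M-V/def2-TZVP//B3LYP-D3(BJ)/def2-SVP in the gas phase for the hydrogen member, 41.4 kcal/mol, is lower than that for the hydroxy member, 49.3 kcal/mol.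

The size of the gap comes next. The barrier in electronic energy above the minimum at the reactant end of the path at ωB97M-V/def2-TZVP//B3LYP-D3(BJ)/def2-SVP in the gas phase of the hydroxy member lies 7.9 kcal/mol above that of the hydrogen member. The blind forecast of 3.0 kcal/mol for the gap by which the hydrogen member would lie below the other, both barriers taken in electronic energy above the minimum at the reactant end of the path at ωB97M-V/def2-TZVP//B3LYP-D3(BJ)/def2-SVP in the gas phase, came out 4.9 kcal/mol too small.

What do the two transition states look like? Bond orders are Wiberg bond orders in the IAO basis, at B3LYP-D3(BJ)/def2-SVP. The transition state is late in both members. The bond to ask about is C6-O1, the new link between the two ends of the chain, with C6 bonded directly to the changed atom C4. C6-O1 at the transition state of the hydrogen member, 1.87 Å, and that bond at the transition state of the hydroxy member, 1.88 Å, are about the same.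

Where does each step end? Both products hold the four-membered ring, `NC1=C[C@@H](N)O1` and `NC1=C(O)C(N)O1`. The reaction energy in electronic energy between the minima at the two ends of the path at ωB97M-V/def2-TZVP//B3LYP-D3(BJ)/def2-SVP in the gas phase for the hydroxy member, 43.9 kcal/mol, is higher than that for the hydrogen member, 37.0 kcal/mol.

One further pair of barriers remains, from the method that supplied the geometries. The calculation also holds a 44.2 kcal/mol barrier in electronic energy above the minimum at the reactant end of the path at B3LYP-D3(BJ)/def2-SVP in the gas phase for the hydrogen member. Beside it stands a 51.3 kcal/mol barrier in electronic energy above the minimum at the reactant end of the path at B3LYP-D3(BJ)/def2-SVP in the gas phase for the hydroxy member.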